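I look at the drawing first: `O=C(CCC(N1CCC(CC1)c1nc(cs1)C(=O)N(c1[c:2]cc(c(C)c1C)O)C[CH:9]=[CH2:4])=O)c1ccc(OC)cc1>>c1[c:2]2c(c(c(C)c1O)C)N(C(=O)c1csc(n1)C1CCN(C(=O)CCC(c3ccc(OC)cc3)=O)CC1)C[C@H:9]2[CH2:4]`. C2 is a carbon of the six-membered aromatic ring, drawn with an open valence and no hydrogen. One neighbour of C2 is the ring carbon that bears the amide nitrogen. The other neighbour is a ring carbon with one hydrogen, and next to that sits the carbon with the hydroxyl group. Two methyl groups stand on the same ring, beyond the nitrogen-bearing carbon. The nitrogen also carries the carbonyl group linked to the thiazole ring, and the allyl group. In that allyl group, C9 is the inner alkene carbon, joined to the methylene on nitrogen and to C4. C4 is the terminal methylene.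

Which atom of the alkene does C2 meet? The drawing says C9. So C9-C2 forms. C4-C9 becomes single. No bond is drawn as breaking. In the product, C4 carries the open valence, outside the new ring.

Read left to right, the step is a five-membered ring closure by an aryl radical onto an allyl group.

How long is the forming bond at the transition state? And what does the alkene bond look like there? The computed saddle point has a C9-C2 separation of 2.28 Å at the transition state, with C4-C9 measuring 1.35 Å at the saddle point. In the reactant I find C4-C9 measuring 1.32 Å in the path's first minimum. In the product I find C4-C9 at 1.48 Å in the path's last minimum, beside a C9-C2 length of 1.52 Å at the product end of the path.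

How high is the climb, and where does the step finish? I need energies now: gas-phase free energy (Grimme's treatment of low modes, 1 atm and 298 K) is meant, measured from the path's first minimum. A neural network potential named OrbMol v2 produced the structures and energies. The step needs a barrier that comes to 6.6 kcal/mol. For the whole step I get a reaction energy that comes to -29.4 kcal/mol between the path's two minima. The path was traced from one starting conformer. The potential mimics ωB97M-V in def2-TZVPD.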